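Take the step as drawn, `C[n:1]1[n:6][n:7][c:5](-c2ccccc2OC(F)(F)F)[n:9]1>>C[N-:1][N+:9]#[C:5]c1ccccc1OC(F)(F)F.[N:6]#[N:7]`, and start with the groups at the reacting atoms. A methyl group sits on N1. C5 carries a phenyl ring, and the ring carbon next to the point of attachment bears a trifluoromethoxy group, three fluorines on a carbon joined through oxygen. As drawn, from left to right, this step is a loss of dinitrogen from a 2-substituted tetrazole to a nitrile imine.

What is the molecule on the left, `C[n:1]1[n:6][n:7][c:5](-c2ccccc2OC(F)(F)F)[n:9]1`? You are looking at a five-membered ring of four nitrogens and one carbon, drawn with no formal charge on any atom. Inside that ring, N6 and N7 are bonded to each other and stand between N1 and C5. Which bonds are gone on the right? There are two: N1-N6 breaks, and C5-N7 breaks. Which bonds are new? You will find none between atoms that were apart on the left.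

Now turn to the right, where you count two molecules. N6 and N7 make up dinitrogen, `[N:6]#[N:7]`, with N6-N7 drawn as a triple bond. The other molecule, `C[N-:1][N+:9]#[C:5]c1ccccc1OC(F)(F)F`, is an open chain with the ring gone. In it, C5-N9 is drawn as a triple bond. Where do the formal charges sit? N9 carries a positive one and N1 a negative one, and the molecule as a whole is neutral.

Energies, geometries and harmonic frequencies alike come from B3LYP-D3(BJ)/def2-SVP, gas phase; each reaction energy is the difference between the separate, relaxed molecules of the two sides: what the product side has, less what the reactant side has; in this class one molecule becomes two. The electronic reaction energy of this step, 25.0 kcal/mol, becomes 19.9 kcal/mol with zero-point energy: the correction amounts to -5.1 kcal/mol. The correction is a change in zero-point energy, the energy that every vibration keeps even at absolute zero: two molecules made from one have fewer vibrations together than the one had. Over all 8,144 computed steps in which one molecule becomes two, whatever their class, none larger than 24 non-hydrogen atoms, the corrections have their median at -3.8 kcal/mol; -5.0 kcal/mol to -2.4 kcal/mol holds four in five; without a class to go by, the estimate is the electronic reaction energy less 3.8 kcal/mol, give or take 1.4 kcal/mol. For the 274 steps counted in this class alone the correction has a median of -5.2 kcal/mol and spans -5.4 kcal/mol to -4.8 kcal/mol in four cases of five; the step told here stands inside that range. Knowing the class sharpens the estimate: take 5.2 kcal/mol off the electronic reaction energy of a further step to reach the one with zero-point energy, margin 0.4 kcal/mol (how far that range reaches from its median); it is the correction's spread that the margin measures: how accurate the reaction energy is at this level is another matter. For this step the count of molecules alone leads to 21.2 kcal/mol, the calculation to 19.9 kcal/mol: a gap of 1.3 kcal/mol, inside the count's margin of 1.4 kcal/mol. With the class's median instead, 25.0 kcal/mol less 5.2 kcal/mol makes 19.8 kcal/mol, 0.1 kcal/mol away from the computed 19.9 kcal/mol, inside the class's margin of 0.4 kcal/mol; here the class's rule comes nearer.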